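How high is the barrier when this bicyclic compound sheds its two-carbon bridge, and what does the transition state look like?

Let us begin with what the forecaster could see, and what it could not. It was given the structures, the bonds that change, the level of calculation, the medium and the question; it was given no number from the calculation. Here is the step as it was drawn: `C[C:5]1=[CH:9][C@H:3]2[CH2:6][CH2:11][C@@H:10]1[C:1](C(F)(F)F)=[C:4]2[N+](=O)[O-]>>C[c:5]1[cH:10][c:1](C(F)(F)F)[c:4]([N+](=O)[O-])[cH:3][cH:9]1.[CH2:11]=[CH2:6]`. As drawn, from left to right, this step is a retro-Diels-Alder loss of an alkene from a bicyclooctadiene to an arene.

Read the left-hand side with me, slowly. C3 and C10 are the two bridgehead carbons, and three bridges join them. One bridge is C9 and C5, with a double bond between them and a methyl group on C5. Another is C4 and C1, again with a double bond between them, with the nitro group on C4 and the trifluoromethyl group on C1. The third is C6 and C11, two methylene carbons. Two bonds break, C3-C6 and C10-C11. C11-C6 rises to a double bond, and that pair leaves as `C=C`. The six carbons left behind make up the ring of `Cc1ccc([N+](=O)[O-])c(C(F)(F)F)c1`.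

Now the forecaster's reasoning. The forecaster reasoned that two strong single bonds would have to stretch before the ring electrons could delocalize, and that this stretching would make up the barrier. It expected both breaking bonds to be stretched at the saddle point and still be some way from broken. The forecaster mistakenly thought that the nitro group on C4 could delocalize developing radical or charge character at C3; in fact C4 is the middle carbon of an allyl unit, and such character would spread to C1 and C5, not into the nitro group. It expected C3-C6 to be stretched further than C10-C11. The forecaster thought the trifluoromethyl group on C1 would conjugate less, and it thought the methyl group on C5 would donate. The forecaster reasoned that the new benzene ring would make the step release much energy, and that this gain would place the saddle point before the midpoint of the path. It expected an early transition state, with lengths closer to the reactant than to the separated fragments.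

Now to the calculation. It locates a saddle point with a single imaginary frequency of 535i cm-1. The path has a single stage.

How high is that saddle point? Unless something else is named, barriers are counted from the minimum at the reactant end of the path and given in electronic energy, in the gas phase, at ωB97M-V/def2-TZVP//B3LYP-D3(BJ)/def2-SVP. Take the surroundings to begin with. At B3LYP-D3(BJ)/def2-SVP, in electronic energy, a conductor-like polarizable continuum model of acetonitrile in place of the gas phase moves the barrier, counted from the minimum at the reactant end of the path, by 0.7 kcal/mol: the two values count as about the same. At B3LYP-D3(BJ)/def2-SVP, in electronic energy, the SMD (solvation model based on density) continuum model of acetonitrile in place of the gas phase moves the barrier, counted from the minimum at the reactant end of the path, by 0.0 kcal/mol: the two values count as about the same. Then comes the choice of method. On the geometries optimised at B3LYP-D3(BJ)/def2-SVP, the saddle point's and those of the minima on both sides, the barrier in electronic energy above the minimum at the reactant end of the path in the gas phase comes to 29.0 kcal/mol at B3LYP-D3(BJ)/def2-SVP, 32.5 kcal/mol at M06-2X/6-311+G(d,p), 33.5 kcal/mol at PBE0-D3(BJ)/def2-TZVP, 38.0 kcal/mol at ωB97X-D/def2-SVP and 35.5 kcal/mol at ωB97M-V/def2-TZVP. The blind forecast of 33.0 kcal/mol for the barrier in electronic energy above the minimum at the reactant end of the path at ωB97M-V/def2-TZVP//B3LYP-D3(BJ)/def2-SVP in the gas phase came out 2.5 kcal/mol too low.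

Next, the geometry of the two breaking bonds. Begin with the bridge bond at C3: the optimised structures have C3-C6 at 1.57 Å at the reactant end of the path and C3-C6 at 2.08 Å at the transition state. The forecast of 2.26 Å for C3-C6 came out 0.18 Å too long. The bridge bond at C10 is the other one, and here the path has C10-C11 at 1.57 Å at the reactant end of the path and C10-C11 at 2.12 Å at the transition state. The forecast of 2.15 Å for C10-C11 came out 0.03 Å too long, which counts as a hit. C10-C11 at the transition state, 2.12 Å, is longer than C3-C6, 2.08 Å.

The imaginary mode is the motion across the saddle point, so it is worth a look as well. Of the stretching of the two breaking bonds in the imaginary mode, C3-C6 makes up 51%; of the stretching of the two breaking bonds in the imaginary mode, C10-C11 makes up 49%.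

How far have the bonds come at the saddle point? The bond orders are of Wiberg's kind, in the IAO basis and the charges are IAO charges, at B3LYP-D3(BJ)/def2-SVP. For the two bridge bonds, the bond order of C3-C6 at the transition state, 0.47, and that of C10-C11, 0.46, are about the same. Now go round the ring. C9-C5 and C1-C4 are drawn double on the left, and the saddle point has C9-C5 with a bond order of 1.64 at the transition state and C1-C4 with a bond order of 1.53. C3-C9 and C3-C4 are drawn single on the left, and here the structure has C3-C9 with a bond order of 1.19 and C3-C4 with a bond order of 1.19. C5-C10 and C10-C1 are drawn single as well, with C5-C10 with a bond order of 1.17 and C10-C1 with a bond order of 1.21. The departing pair has C11-C6 with a bond order of 1.43.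

Last comes the position of the saddle point along the path. C3-C6 has made 50% of its change in bond order, and C10-C11 has made 52% of its change in bond order. On average the two breaking bonds stand at 51% of their change in bond order. Along the path C10-C11 and C3-C6 change together. At the transition state, C10-C11 and C3-C6 are about equally far along. The blind forecast that the transition state would be early does not hold: this is a central transition state.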